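`C[N-:9][N+:3]#[C:1]C(F)(F)F.CC[C:2]#[CH:7]`

Methyl on N9, trifluoromethyl on C1, ethyl on C2, a lone hydrogen on C7. Those are the groups I see at the reacting atoms of `C[N-:9][N+:3]#[C:1]C(F)(F)F.CC[C:2]#[CH:7]>>CC[c:2]1[n:9](C)[n:3][c:1](C(F)(F)F)[cH:7]1`. N3 sits between N9 and C1 in the first molecule. C2 and C7 are the two ends of the triple bond in the second. As drawn, from left to right, this step is a 1,3-dipolar cycloaddition of a nitrile imine to an alkyne.

Now I read the change. C1 must bond to C7, so C1-C7 forms. N9 must bond to C2, so N9-C2 forms. Two bonds form. The five reacting atoms N9, N3, C1, C7 and C2 close a ring. In the product the ethyl group stands on C2 beside N9 with its methyl, and the trifluoromethyl group stands on C1.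

How high is the climb? I begin with a forecaster who saw only the structures. The forecaster reasoned that nitrile imines were reactive dipoles. It thought the orbital gap to alkynes would be small. The forecaster expected the trifluoromethyl group to lower the acceptor orbital of the dipole. It reasoned that the plain alkyl alkyne should keep the barrier from vanishing. The forecaster expected a downhill reaction too. It reasoned that a highly unsaturated dipole and a triple bond would become two sigma bonds and a ring.

Now I need a frame for every energy. What follows is electronic energy at ωB97M-V/def2-TZVP on geometries from B3LYP-D3(BJ)/def2-SVP in the gas phase wherever nothing else is named, with each barrier counted from the separated molecules. I ask for the climb first. The calculation puts it at a barrier of 8.0 kcal/mol in electronic energy above the separated molecules at ωB97M-V/def2-TZVP//B3LYP-D3(BJ)/def2-SVP in the gas phase. The blind forecast of 11.0 kcal/mol for the barrier in electronic energy above the separated molecules at ωB97M-V/def2-TZVP//B3LYP-D3(BJ)/def2-SVP in the gas phase came out 3.0 kcal/mol too high.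

That figure depends on where I start counting. Two partners offer two starting points. I take the other one now. The climb then comes to a barrier of 11.8 kcal/mol in electronic energy above the complex of the two partners at ωB97M-V/def2-TZVP//B3LYP-D3(BJ)/def2-SVP in the gas phase. How far apart do the two starting points lie on the geometry's own level? Counted from the complex of the two partners the barrier in electronic energy at B3LYP-D3(BJ)/def2-SVP in the gas phase is 6.2 kcal/mol higher than counted from the separated molecules. The depth of the complex is no sharp number here: in a double-zeta basis close partners borrow each other's basis functions, and that lowers both the complex and the transition state by a few kcal/mol against the separated molecules.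

Next I leave every geometry alone and change only the method that prices it. The barrier in electronic energy above the separated molecules in the gas phase, always with the saddle point and the minima on both sides as optimised at B3LYP-D3(BJ)/def2-SVP, comes to 3.5 kcal/mol at B3LYP-D3(BJ)/def2-SVP, 9.7 kcal/mol at M06-2X/def2-TZVP, 6.0 kcal/mol at PBE0-D3(BJ)/def2-TZVP, 9.4 kcal/mol at ωB97X-D/def2-TZVP and 8.0 kcal/mol at ωB97M-V/def2-TZVP. Now each shift on its own, measured against the method that made the geometries. In electronic energy in the gas phase, the change from B3LYP-D3(BJ)/def2-SVP to M06-2X/def2-TZVP//B3LYP-D3(BJ)/def2-SVP raises the barrier, counted from the separated molecules, by 6.2 kcal/mol. Next, in electronic energy in the gas phase, the change from B3LYP-D3(BJ)/def2-SVP to PBE0-D3(BJ)/def2-TZVP//B3LYP-D3(BJ)/def2-SVP raises the barrier, counted from the separated molecules, by 2.5 kcal/mol. And in electronic energy in the gas phase, the change from B3LYP-D3(BJ)/def2-SVP to ωB97X-D/def2-TZVP//B3LYP-D3(BJ)/def2-SVP raises the barrier, counted from the separated molecules, by 6.0 kcal/mol.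

Last question: where does the step end up? The calculation arrives at a -118.5 kcal/mol reaction energy in electronic energy between the separate, relaxed molecules of the two sides at ωB97M-V/def2-TZVP//B3LYP-D3(BJ)/def2-SVP in the gas phase. The blind forecast of -80.0 kcal/mol for the reaction energy in electronic energy between the separate, relaxed molecules of the two sides at ωB97M-V/def2-TZVP//B3LYP-D3(BJ)/def2-SVP in the gas phase came out 38.5 kcal/mol too high. Along the path itself I find a -114.8 kcal/mol reaction energy in electronic energy between the minima at the two ends of the path at ωB97M-V/def2-TZVP//B3LYP-D3(BJ)/def2-SVP in the gas phase. For those same two ends I also have a -110.9 kcal/mol reaction energy in electronic energy between the minima at the two ends of the path at B3LYP-D3(BJ)/def2-SVP in the gas phase.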